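`C[S:6]Cc1cc(F)cc(F)c1.C[CH2:8][Br:7]`

Let us begin with what the structures show. S6 carries a methyl group and a methylene group that leads to a benzene ring with two fluorines, each meta to that methylene. C8 carries a methyl group and Br7. On the board we write `C[S:6]Cc1cc(F)cc(F)c1.C[CH2:8][Br:7]>>C[S@@+:6](Cc1cc(F)cc(F)c1)[CH2:8]C.[Br-:7]`. As drawn, from left to right, this step is a bimolecular alkylation of a sulfide by an alkyl halide to a sulfonium salt. S6-C8 forms and C8-Br7 breaks; the sulfur now bears three carbon groups and a positive formal charge, and the bromine leaves as an anion.

How high is the barrier of this step? Which kind of energy do we mean when we quote it, and from which starting point do we count? We need a reference before we can compare anything. Energies are given in electronic energy at ωB97M-V/def2-TZVP//B3LYP-D3(BJ)/ma-def2-SVP (with p functions on hydrogen) in a conductor-like polarizable continuum model of acetonitrile, unless something else is named, and a barrier is counted from the separated molecules; the geometries were optimised in that medium too. On that footing the calculation finds a barrier in electronic energy above the separated molecules at ωB97M-V/def2-TZVP//B3LYP-D3(BJ)/ma-def2-SVP (with p functions on hydrogen) in a conductor-like polarizable continuum model of acetonitrile that comes to 19.1 kcal/mol.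

Now we walk along the kinds of energy, one term at a time. Zero-point energy enters next, and we write down a barrier in electronic energy with zero-point energy above the separated molecules at ωB97M-V/def2-TZVP//B3LYP-D3(BJ)/ma-def2-SVP (with p functions on hydrogen) in a conductor-like polarizable continuum model of acetonitrile that comes to 19.0 kcal/mol. Enthalpy takes the next line on the board, with a barrier in enthalpy above the separated molecules at ωB97M-V/def2-TZVP//B3LYP-D3(BJ)/ma-def2-SVP (with p functions on hydrogen) in a conductor-like polarizable continuum model of acetonitrile that comes to 19.5 kcal/mol. The free energy of activation is the difference in free energy between the saddle point and the starting state, taken at a chosen temperature and standard state. For the harmonic treatment, the computed entry is a barrier in free energy (harmonic, 1 atm) above the separated molecules at ωB97M-V/def2-TZVP//B3LYP-D3(BJ)/ma-def2-SVP (with p functions on hydrogen) in a conductor-like polarizable continuum model of acetonitrile that comes to 28.8 kcal/mol. With the low modes handled separately, we have a barrier in free energy (low modes after Grimme, 1 atm) above the separated molecules at ωB97M-V/def2-TZVP//B3LYP-D3(BJ)/ma-def2-SVP (with p functions on hydrogen) in a conductor-like polarizable continuum model of acetonitrile that comes to 30.9 kcal/mol. Next we change the standard state and write a barrier in free energy (harmonic, 1 M) above the separated molecules at ωB97M-V/def2-TZVP//B3LYP-D3(BJ)/ma-def2-SVP (with p functions on hydrogen) in a conductor-like polarizable continuum model of acetonitrile that comes to 26.9 kcal/mol. The same change on the low-mode line leaves us with a barrier in free energy (low modes after Grimme, 1 M) above the separated molecules at ωB97M-V/def2-TZVP//B3LYP-D3(BJ)/ma-def2-SVP (with p functions on hydrogen) in a conductor-like polarizable continuum model of acetonitrile that comes to 29.0 kcal/mol.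

That brings us to the other question: where does the count begin? The two partners can meet in a complex, and that minimum at the reactant end of the path is a starting point of its own. Counted from there, the calculation has a barrier in electronic energy above the complex of the two partners at ωB97M-V/def2-TZVP//B3LYP-D3(BJ)/ma-def2-SVP (with p functions on hydrogen) in a conductor-like polarizable continuum model of acetonitrile that comes to 21.3 kcal/mol. Its free-energy partner on the same standard state is a barrier in free energy (harmonic, 1 M) above the complex of the two partners at ωB97M-V/def2-TZVP//B3LYP-D3(BJ)/ma-def2-SVP (with p functions on hydrogen) in a conductor-like polarizable continuum model of acetonitrile that comes to 23.2 kcal/mol.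

How far apart do the two starting points lie? Counted from the complex of the two partners the barrier in electronic energy at B3LYP-D3(BJ)/ma-def2-SVP (with p functions on hydrogen) in a conductor-like polarizable continuum model of acetonitrile is 3.1 kcal/mol higher than counted from the separated molecules. The depth of the complex is no sharp number here: in a double-zeta basis close partners borrow each other's basis functions, and that lowers both the complex and the transition state by a few kcal/mol against the separated molecules.

And where does the step lead? The path ends with a -10.0 kcal/mol reaction energy in electronic energy between the minima at the two ends of the path at ωB97M-V/def2-TZVP//B3LYP-D3(BJ)/ma-def2-SVP (with p functions on hydrogen) in a conductor-like polarizable continuum model of acetonitrile. The same two minima show a -10.1 kcal/mol reaction energy in electronic energy between the minima at the two ends of the path at B3LYP-D3(BJ)/ma-def2-SVP (with p functions on hydrogen) in a conductor-like polarizable continuum model of acetonitrile.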